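Here is the problem as it is set. Take the reaction `[CH3:3][CH3:2].C/[CH:8]=[C:7](/C)N>>[CH2:3]=[CH2:2].C[CH2:8][CH:7](C)N`, in which ethane hands two hydrogens to the double bond of the amine partner. How high is the barrier, and how long are the four changing bonds to hydrogen at the transition state? The RGD1 data set reports no path followed from this saddle point at a DFT level; it assigned the saddle point to this reaction with a trained classifier. The saddle point and the energies are the set's: electronic energies at B3LYP-D3/TZVP in the gas phase, each side as the set optimised it, each molecule on its own. Ours, at B3LYP-D3(BJ)/def2-SVP on the set's geometries, are the bond orders (Wiberg, IAO basis) and the IAO charges.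

Begin with the structures, as you always do. The reactants are `[CH3:3][CH3:2]` and `C/[CH:8]=[C:7](/C)N`, and the products are `[CH2:3]=[CH2:2]` and `C[CH2:8][CH:7](C)N`. Which bonds change? C2-H2 breaks and C3-H3 breaks on the ethane side. C7-H2 forms and C8-H3 forms on the other partner. C2-C3 rises to a double bond, and C7-C8 drops to a single bond. What kind of transition state do you get? The reacting atoms C2, C3, H3, C8, C7 and H2 form a ring of six atoms.

Now, what would you say without a computer? The forecaster reasoned that the amino group stabilises the double bond, so that saturating it should pay back too little for what ethane gives up. It expected the barrier to be raised by this above that of an unsubstituted partner. The forecaster argued that C7 should be a reluctant taker of H2. It therefore expected H2 to sit somewhat nearer to C2 than to C7.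

How high is the climb? For this case the calculation gives a barrier above the separate reactants that comes to 56.4 kcal/mol. On that height, the blind forecast of 56.0 kcal/mol for the barrier lies 0.4 kcal/mol under the calculated value and counts as a hit. The two sides are separated by an 11.5 kcal/mol reaction energy. For the way back you find a reverse barrier above the separate products that comes to 44.9 kcal/mol.

Where does H2 sit? The optimised saddle point has C7-H2 measuring 1.42 Å at the transition state and C2-H2 measuring 1.32 Å. The forecast of 1.44 Å for C7-H2 is 0.02 Å longer than the calculated value and counts as a hit. As to the bond that ethane gives up, the forecast of 1.33 Å for C2-H2 is 0.01 Å longer than the calculated value and counts as a hit. And H3? Its two bonds appear as C8-H3 measuring 1.30 Å and C3-H3 measuring 1.46 Å.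

How far have the bond orders come? Concerning all four bonds to hydrogen, on average the four forming and breaking bonds stand at 51% of their change in bond order.

In short: a barrier of 56.4 kcal/mol above the separate reactants at B3LYP-D3/TZVP; C7-H2 at 1.42 Å and C8-H3 at 1.30 Å and C2-H2 at 1.32 Å and C3-H3 at 1.46 Å at the transition state.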